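The bonds to follow are named by their atoms in `N#CC[C:6](CC#N)=[N+:7]([O-])[O-].CC(C)[CH:9]=[O:2]>>CC(C)[C@@H:9]([C:6](CC#N)(CC#N)[N+:7](=O)[O-])[O-:2]`. C6-C9 forms. C6-N7 drops to a single bond, C9-O2 drops to a single bond and one of the N-O bonds at N7 rises to a double bond; as drawn, no bond breaks. C6 carries two cyanomethyl arms as well as the nitrogen N7. C9 is the aldehyde carbon, bearing an isopropyl group, and in the product O2 carries a negative charge.

As drawn, from left to right, this step is an addition of a nitronate to an aldehyde, the carbon-carbon step of the Henry reaction.

How high is the saddle point between these two molecules, and which of its several numbers is meant by the barrier? From what zero is it counted, in what kind of energy, at what level and in what medium? Unless the sentence names something else, read every energy as electronic energy at ωB97M-V/def2-TZVP on geometries from B3LYP-D3(BJ)/ma-def2-SVP (with p functions on hydrogen) in a conductor-like polarizable continuum model of dimethyl sulfoxide and every barrier as measured from the separated molecules; the geometries were optimised in that medium too. Counted that way, the step has a barrier that comes to 5.7 kcal/mol above the separated molecules, in electronic energy at ωB97M-V/def2-TZVP//B3LYP-D3(BJ)/ma-def2-SVP (with p functions on hydrogen) in a conductor-like polarizable continuum model of dimethyl sulfoxide.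

What number comes once the vibrations enter? With the zero-point term included, the calculation finds a barrier that comes to 7.3 kcal/mol above the separated molecules, in electronic energy with zero-point energy at ωB97M-V/def2-TZVP//B3LYP-D3(BJ)/ma-def2-SVP (with p functions on hydrogen) in a conductor-like polarizable continuum model of dimethyl sulfoxide. Enthalpy comes next, with a barrier that comes to 6.7 kcal/mol above the separated molecules, in enthalpy at ωB97M-V/def2-TZVP//B3LYP-D3(BJ)/ma-def2-SVP (with p functions on hydrogen) in a conductor-like polarizable continuum model of dimethyl sulfoxide.

The free energy of activation is the difference in free energy between the transition state and the separated reactants, the quantity that stands in the exponent of the rate expression. The harmonic treatment yields a barrier that comes to 20.9 kcal/mol above the separated molecules, in free energy (harmonic, 1 atm) at ωB97M-V/def2-TZVP//B3LYP-D3(BJ)/ma-def2-SVP (with p functions on hydrogen) in a conductor-like polarizable continuum model of dimethyl sulfoxide.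

What does the handling of the low modes do to that figure? The treatment after Grimme brings a barrier that comes to 21.4 kcal/mol above the separated molecules, in free energy (low modes after Grimme, 1 atm) at ωB97M-V/def2-TZVP//B3LYP-D3(BJ)/ma-def2-SVP (with p functions on hydrogen) in a conductor-like polarizable continuum model of dimethyl sulfoxide.

And the standard state? Harmonic modes on the concentration scale bring a barrier that comes to 19.0 kcal/mol above the separated molecules, in free energy (harmonic, 1 M) at ωB97M-V/def2-TZVP//B3LYP-D3(BJ)/ma-def2-SVP (with p functions on hydrogen) in a conductor-like polarizable continuum model of dimethyl sulfoxide. With the Grimme treatment, the same scale brings a barrier that comes to 19.5 kcal/mol above the separated molecules, in free energy (low modes after Grimme, 1 M) at ωB97M-V/def2-TZVP//B3LYP-D3(BJ)/ma-def2-SVP (with p functions on hydrogen) in a conductor-like polarizable continuum model of dimethyl sulfoxide.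

What do other functionals and basis sets say about the same saddle point? Level after level on the same structures (the saddle point and the minima on both sides, from B3LYP-D3(BJ)/ma-def2-SVP (with p functions on hydrogen)), the barrier in electronic energy above the separated molecules in a conductor-like polarizable continuum model of dimethyl sulfoxide reads 5.6 kcal/mol at B3LYP-D3(BJ)/ma-def2-SVP (with p functions on hydrogen), 7.1 kcal/mol at B3LYP-D3(BJ)/def2-TZVP, 6.2 kcal/mol at M06-2X/def2-TZVP, 3.6 kcal/mol at PBE0-D3(BJ)/def2-TZVP and 5.7 kcal/mol at ωB97M-V/def2-TZVP.

What part does the surrounding medium play? The barrier, counted from the separated molecules, rises by 13.0 kcal/mol on the way from the gas phase into a conductor-like polarizable continuum model of dichloromethane, at B3LYP-D3(BJ)/ma-def2-SVP (with p functions on hydrogen), both on the geometries optimised in a conductor-like polarizable continuum model of dimethyl sulfoxide, in electronic energy. For the medium of the geometries, the barrier, counted from the separated molecules, rises by 14.9 kcal/mol on the way from the gas phase into a conductor-like polarizable continuum model of dimethyl sulfoxide, at B3LYP-D3(BJ)/ma-def2-SVP (with p functions on hydrogen), both on the geometries optimised in a conductor-like polarizable continuum model of dimethyl sulfoxide, in electronic energy. For a third medium, the barrier, counted from the separated molecules, rises by 15.1 kcal/mol on the way from the gas phase into a conductor-like polarizable continuum model of water, at B3LYP-D3(BJ)/ma-def2-SVP (with p functions on hydrogen), both on the geometries optimised in a conductor-like polarizable continuum model of dimethyl sulfoxide, in electronic energy.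

Where does the step lead? The path has a reaction energy of 11.2 kcal/mol between the minima at the two ends of the path, in electronic energy at B3LYP-D3(BJ)/ma-def2-SVP (with p functions on hydrogen) in a conductor-like polarizable continuum model of dimethyl sulfoxide. The step has a reaction energy of 9.2 kcal/mol between the minima at the two ends of the path, in electronic energy at ωB97M-V/def2-TZVP//B3LYP-D3(BJ)/ma-def2-SVP (with p functions on hydrogen) in a conductor-like polarizable continuum model of dimethyl sulfoxide.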